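Which orbitals face each other in `C1C[C:9]([CH:7]=[CH2:6])=[CH:5]C1.COC[CH:3]=[S:2]>>COC[C@@H:3]1[C@H:5]2CCC[C:9]2=[CH:7][CH2:6][S:2]1`? Partner A is `[CH2:6]=[CH:7][C:9]1=[CH:5]CCC1`, which bears C5, C6, C7 and C9, and partner B is `COC[CH:3]=[S:2]`, which bears S2 and C3. The setting, unless another is named: electronic energy, B3LYP-D3(BJ)/def2-SVP, the gas phase, with a barrier measured from the separated molecules. Partner A has the HOMO of partner A at -6.0 eV and the LUMO of partner A at -0.8 eV. Partner B has the HOMO of partner B at -6.2 eV and the LUMO of partner B at -2.4 eV. A filled orbital on one side can meet an empty orbital on the other in two ways, so which pairing has to be weighed? The gap from the HOMO of partner B to the LUMO of partner A, 5.4 eV, is larger than the gap from the HOMO of partner A to the LUMO of partner B, 3.6 eV. That comparison concerns the separate molecules alone, and it needs checking against the reacting pair.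

The step drawn here, read from left to right, is a hetero-Diels-Alder reaction of a diene with a thiocarbonyl compound.

What must change can be read from the drawing. C5-C3 and C6-S2 form. C3-S2 drops to a single bond. C5-C9 drops to a single bond, and so does C7-C6. C9-C7 rises to a double bond. The new ring of the product runs through S2, C3, C5, C9, C7 and C6. What stands next to the reacting atoms? The methoxymethyl group stands on C3, C5 and C9 belong to the five-membered ring of partner A, and C6 is a methylene end.

Three things remain open. How far apart are the reacting atoms at the saddle point, how far have the bonds come, and do both new bonds keep pace? At the transition state the reacting atoms form a ring of six atoms, in the exo form with the methoxymethyl group as reference. The optimised saddle point shows lengths of 2.33 Å for C5-C3 and 2.53 Å for C6-S2 at the transition state. The product has a C5-C3 distance of 1.55 Å at the product end of the path and a C6-S2 distance of 1.85 Å.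

Distances alone leave the progress of each bond open. Charges are IAO charges and bond orders are Wiberg bond orders in the IAO basis. Which of the two new bonds has come further? C6-S2 and C5-C3 are about equally far along at the transition state. How much of the change is done? The two forming bonds have made 31% of their change in bond order on average at the transition state, and the transition state is early. What has happened to the drawn double bonds? The calculation has a C3-S2 bond order of 1.54 at the transition state and a C7-C6 bond order of 1.58. Does the path break into separate stages? Along the path the bonds change in one stage.

Which partner gives electrons on the way to this point? Partner A has given up 0.17 e of charge at the transition state, and partner B has taken up 0.17 e of charge at the transition state.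

Next comes the price of reaching this shape. Which partner pays the greater cost of bending? The electronic distortion energy of partner B at B3LYP-D3(BJ)/def2-SVP in the gas phase, 6.0 kcal/mol, is smaller than that of partner A, 12.8 kcal/mol. What do the bent partners offer each other in return? In the computed saddle point there is an electronic interaction energy of -17.4 kcal/mol between the two distorted partners at the transition state at B3LYP-D3(BJ)/def2-SVP in the gas phase.

How high is the barrier itself? The computed answer is a barrier that comes to 1.3 kcal/mol above the separated molecules, in electronic energy at B3LYP-D3(BJ)/def2-SVP in the gas phase. A careful reader asks what happens with a different starting point. With the complex as the start, the calculation has a barrier that comes to 5.9 kcal/mol above the complex of the two partners, in electronic energy at B3LYP-D3(BJ)/def2-SVP in the gas phase. Counted from the complex of the two partners the barrier in electronic energy at B3LYP-D3(BJ)/def2-SVP in the gas phase is 4.6 kcal/mol higher than counted from the separated molecules. The depth of the complex is no sharp number here: in a double-zeta basis close partners borrow each other's basis functions, and that lowers both the complex and the transition state by a few kcal/mol against the separated molecules. Where does the step end? The product side comes with a reaction energy that comes to -42.3 kcal/mol between the separate, relaxed molecules of the two sides, in electronic energy at B3LYP-D3(BJ)/def2-SVP in the gas phase.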